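As drawn, `c1c2c(CCC[C@H]2n2c3c(nc2Br)[c:1](nc(n3)N)[O-:4])ccc1OC.C[CH2:3][Br:2]>>[c:1]1([O:4][CH2:3]C)nc(N)nc2n([C@@H]3CCCc4c3cc(cc4)OC)c(Br)nc21.[Br-:2]` places the formal negative charge on O4, which sits on C1, a ring carbon bonded to a ring nitrogen and to a ring-fusion carbon. C3 is a methylene carbon that carries a methyl group and Br2. Between the two sides, O4-C3 forms and C3-Br2 breaks, which leaves bromide and an ethoxy group on C1. In kind, the step is a halide displacement at carbon by an aryloxide.

How high does the saddle point of this step stand? In which kind of energy is that height told, and how far does the number move with the kind of energy? From which zero is it counted, and what does a second zero give?

For the energies of this step, gas-phase electronic energy is meant, counted from the isolated molecules, except where stated. The energies and coordinates were taken from a neural network potential named OrbMol v2. The calculation assigns the step a barrier of 4.5 kcal/mol above the separated molecules, in electronic energy. The barrier is that of one starting conformer.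

The next kind of energy on hand is free energy. In the treatment of low modes after Grimme, the entropy of each vibration lies between that of a harmonic oscillator and that of a free rotor, the softer vibrations standing closer to the rotor, while zero-point energy and enthalpy stay harmonic. With that treatment, the saddle point stands at a barrier of 17.5 kcal/mol above the isolated molecules, in free energy (low modes treated after Grimme, 1 atm and 298 K). The barrier from the isolated molecules goes up by 13.0 kcal/mol when free energy replaces electronic energy.

From where is the barrier counted? The two molecules form a pair on the reactant side, and that pair offers a second zero. In electronic energy, the same saddle point carries a barrier of 16.4 kcal/mol above the complex of both partners, in electronic energy. The electronic barrier is 11.9 kcal/mol higher from the complex of the two partners than from the separate molecules. In free energy, the calculation assigns it a barrier of 17.2 kcal/mol above the complex of both partners, in free energy. The potential imitates ωB97M-V in def2-TZVPD.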